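Which bonds change in this step, and what does the calculation give for its barrier? In the reactant `C[C:7]1=[C:8](c2ccco2)[CH2:6][CH:9]=[CH:2][CH2:11]1`, a methyl group sits on C7 and a furyl group on C8, the two carbons of one ring double bond, and a second ring double bond joins C9 and C2. The reacting carbons are the two ring methylene carbons: C6, which lies between C8 and C9 and carries H6, and C11, which lies between C7 and C2 and carries H11. Each of them bears one further hydrogen. The products are `C[c:7]1[c:8](-c2ccco2)[cH:6][cH:9][cH:2][cH:11]1` and `[H][H]`. As drawn, from left to right, this step is a loss of dihydrogen from a cyclohexa-1,4-diene to an arene. The bonds C6-H6 and C11-H11 break, and the new bond H6-H11 forms. C6-C8, C6-C9, C7-C11 and C11-C2 gain double-bond character, and C8-C7 and C2-C9, drawn double in the reactant, become bonds of the new arene ring, in which C6 and C11 each bear a single hydrogen. Both barriers are electronic energies in the gas phase, counted from the reactant at its lowest located minimum, on geometries from B3LYP-D3(BJ)/def2-SVP. At B3LYP-D3(BJ)/def2-SVP this step's barrier is 45.9 kcal/mol, at B3LYP-D3(BJ)/def2-TZVP 46.1 kcal/mol: a move by +0.2 kcal/mol. That move has a median of +0.4 kcal/mol in its class (100 steps computed alike) and runs from +0.2 kcal/mol to +0.6 kcal/mol in eight of ten: this step lies at the lower edge of that span. For a next step computed alike expect the barrier at B3LYP-D3(BJ)/def2-TZVP within 0.2 kcal/mol of its barrier at B3LYP-D3(BJ)/def2-SVP plus the class's median: eight of ten or more of the counted steps lay inside. Taken as it is, this step's barrier at B3LYP-D3(BJ)/def2-SVP misses the one at B3LYP-D3(BJ)/def2-TZVP by 0.2 kcal/mol; with the median added the sum reads 46.3 kcal/mol and misses by 0.2 kcal/mol: within the allowance. This step is one of the 100 steps counted.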